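Student: What would somebody who sees only the drawn structures say about this hydrogen shift, and how does that compare with the calculation?

Begin with what the forecaster could see, and what not. It had the two structures, `Cc1cn([CH3:9])[n:7][cH:1]1` and `Cc1c[n+]([CH2-:9])[nH:7][cH:1]1`, the list of bonds that change, and the setting of the calculation. It had none of the numbers. From the drawing anyone can read the following. The reactant is a five-membered ring with two neighbouring nitrogen atoms. One of them carries the methyl group whose carbon is C9. The other is N7, which has no substituent. H9 sits on C9 at the start and on N7 at the end: C9-H9 breaks and N7-H9 forms. In the product as drawn, C9 has a formal negative charge and the nitrogen that bears it a formal positive charge. C9 and N7 are not bonded to each other; the substituted nitrogen stands between them.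

Now the reasoning. The forecaster reasoned that H9 has to cross an arrangement of four centres, namely C9, the nitrogen between, N7 and H9 itself. It thought that the hydrogen would overlap poorly with both partners at once, so the barrier should be high from the outset. The forecaster argued that the product, with its separated charges and nothing around it to ease them, should lie a long way above the reactant. It expected the carbanion to get only weak support from the neighbouring positive nitrogen. From such a climb the forecaster inferred a saddle point shifted toward the product side. It expected C9-H9 to be stretched there and N7-H9 to be close to its final form. The barrier should then sit only somewhat above the reaction energy, in the forecaster's view.

So much for the view from the structures alone; now the geometry of the optimised structures. The bond that has to give way starts with a C9-H9 distance of 1.10 Å at the reactant end of the path. At the saddle point the calculation finds a C9-H9 distance of 1.78 Å at the transition state. On this length, the forecast of 1.42 Å for C9-H9 is 0.36 Å shorter than the calculated value. The new bond is the next thing to look at. The optimised saddle point has an N7-H9 distance of 1.16 Å, and the same pair of atoms ends with an N7-H9 distance of 1.01 Å at the product end of the path. The blind forecast of 1.28 Å for N7-H9 at the transition state is 0.12 Å longer than the calculated value and counts as a hit.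

Lengths are one way to ask how far a bond has come; bond orders are another. A word on definitions: the charges are IAO charges and the bond orders are of Wiberg's kind, in the IAO basis, at B3LYP-D3(BJ)/def2-SVP. The saddle point shows a C9-H9 bond order of 0.31 at the transition state and an N7-H9 bond order of 0.59. Set against the two ends of the path, C9-H9 has covered 68% of the way to its product bond order, and N7-H9 has covered 66% of the way to its product bond order. As for the sequence, along the path C9-H9 and N7-H9 change together. For the pair as a whole, the two forming and breaking bonds have made 67% of their change in bond order on average at the transition state. Where the saddle point lies along the path is then the question, and the blind forecast that the transition state would be late holds: the transition state is late.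

The charges tell where the electrons of the old bond go. The methyl carbon carries -0.27 e on C9 at the reactant end of the path and -0.59 e on C9 at the transition state. The moving hydrogen has 0.15 e on H9 at the reactant end of the path and 0.26 e on H9 at the transition state.

The energies remain, and they need a convention: what follows is electronic energy at ωB97M-V/def2-TZVP on geometries from B3LYP-D3(BJ)/def2-SVP in the gas phase wherever nothing else is named, with each barrier counted from the minimum at the reactant end of the path. Between the two ends the calculation gives a reaction energy in electronic energy between the minima at the two ends of the path at ωB97M-V/def2-TZVP//B3LYP-D3(BJ)/def2-SVP in the gas phase that comes to 57.6 kcal/mol. For the height of the saddle point there are three answers on the same structures. One of them is a barrier in electronic energy above the minimum at the reactant end of the path at B3LYP-D3(BJ)/def2-SVP in the gas phase that comes to 69.3 kcal/mol. Another is a barrier in electronic energy above the minimum at the reactant end of the path at M06-2X/def2-TZVP//B3LYP-D3(BJ)/def2-SVP in the gas phase that comes to 71.3 kcal/mol. The third is a barrier in electronic energy above the minimum at the reactant end of the path at ωB97M-V/def2-TZVP//B3LYP-D3(BJ)/def2-SVP in the gas phase that comes to 70.1 kcal/mol. Regarding that height, the blind forecast of 70.0 kcal/mol for the barrier in electronic energy above the minimum at the reactant end of the path at ωB97M-V/def2-TZVP//B3LYP-D3(BJ)/def2-SVP in the gas phase lies 0.1 kcal/mol under the calculated value and counts as a hit.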